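Here is the step as drawn, and I want you to read it with me: `C/[CH:3]=[CH:5]/[CH:6]=[CH:9]/C=O.C[N:8]=[O:2]>>C[C@@H:3]1[CH:5]=[CH:6][C@H:9](C=O)[N:8](C)[O:2]1`. What sits at the reacting atoms? On the left, C3 carries a methyl group, C9 carries an aldehyde group, and N8 carries a methyl group beside its oxygen, O2. As drawn, from left to right, this step is a hetero-Diels-Alder reaction of a diene with a heterodienophile. Which molecule plays which part? The diene is an open chain of six carbons: the methyl carbon, then C3, C5, C6 and C9, then the aldehyde carbon, with C5-C3 and C9-C6 drawn as trans double bonds. The heterodienophile is nitrosomethane, with N8-O2 as its double bond. On the right you have one molecule, built on a ring of six atoms: C3, C5, C6, C9, N8 and O2. What is new there? C9-N8 forms, and C3-O2 forms. What is gone? No pair of atoms loses its bond altogether. C5-C3 drops to a single bond, C9-C6 drops to a single bond, N8-O2 drops to a single bond, and C6-C5 rises to a double bond. C3 and C9 are stereocentres in the product, each with its configuration drawn. Only the level of the energy changes: the geometries are those of B3LYP-D3(BJ)/def2-SVP; reaction energies are differences between the separate, relaxed molecules of the two sides; electronic energies in the gas phase are used throughout. From B3LYP/def2-SVP to B3LYP-D3(BJ)/def2-SVP this step's reaction energy goes from -21.5 kcal/mol to -28.6 kcal/mol: the reaction energy shifts by -7.1 kcal/mol. For this class (648 counted steps), the shift has a median of -6.7 kcal/mol, eight of ten from -8.3 kcal/mol to -5.1 kcal/mol; among those counted, this step lies inside that span. As to a further step of the class, take 6.7 kcal/mol off the value at B3LYP/def2-SVP, and the result estimates its reaction energy at B3LYP-D3(BJ)/def2-SVP; the margin is 1.6 kcal/mol (how far the span above reaches from its median); it is the shift's spread that the margin measures: how near either level comes to the true value is another matter. This step by the rule: -21.5 kcal/mol less 6.7 kcal/mol comes to -28.2 kcal/mol; at B3LYP-D3(BJ)/def2-SVP the calculation gives -28.6 kcal/mol, 0.4 kcal/mol away, inside the margin.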